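`C[CH:3]1[CH2:9][CH:5]([NH2:2])[N+:8]1(N)[O-:10]`

Start with the groups on the reacting atoms of this small ring compound. C5 carries an amino group through N2, and H2 is one of the hydrogens on that nitrogen. N8 is the ring nitrogen: it has a positive formal charge, and it carries a second amino group and the negatively charged oxygen O10. C3 carries a methyl group, and C9 is a methylene carbon between C3 and C5. The ring has four members.

Drawn out, the reaction is `C[CH:3]1[CH2:9][CH:5]([NH2:2])[N+:8]1(N)[O-:10]>>C[CH:3]=[CH2:9].[H]/[N:2]=[CH:5]/[N:8](N)[OH:10]`.

Now read across the arrow. The ring is gone: C3-N8 breaks and C9-C5 breaks. C3 and C9 leave as `[CH2:9]=[CH:3]C`, and C3-C9 rises to a double bond. H2 moves from nitrogen to oxygen: N2-H2 breaks and O10-H2 forms. C5-N2 rises to a double bond, and the rest of the ring ends up as `[H]/N=C/N(N)O`.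

For someone weighing this step, three questions are open. How high is its saddle point? What separates its two ends in energy? And how far does the barrier differ from one level to another?

The saddle point and the minima on both sides were optimised at B3LYP-D3(BJ)/def2-SVP, and every other level here is a single point on those geometries. The level is B3LYP-D3(BJ)/def2-SVP in the gas phase and the energies are given in electronic energy, unless something else is named; a barrier is counted from the minimum at the reactant end of the path. This step faces a barrier of 52.0 kcal/mol in electronic energy above the minimum at the reactant end of the path at B3LYP-D3(BJ)/def2-SVP in the gas phase. It also carries a reaction energy in electronic energy between the minima at the two ends of the path at B3LYP-D3(BJ)/def2-SVP in the gas phase that comes to 4.1 kcal/mol.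

The single points come next, one at a time, beginning with the level that shares its basis set with the optimisation. Here the step faces a barrier of 51.8 kcal/mol in electronic energy above the minimum at the reactant end of the path at B3LYP/def2-SVP//B3LYP-D3(BJ)/def2-SVP in the gas phase. Its two ends show a reaction energy in electronic energy between the minima at the two ends of the path at B3LYP/def2-SVP//B3LYP-D3(BJ)/def2-SVP in the gas phase that comes to 1.4 kcal/mol. Set against B3LYP-D3(BJ)/def2-SVP, B3LYP/def2-SVP//B3LYP-D3(BJ)/def2-SVP moves the barrier, counted from the minimum at the reactant end of the path, by 0.2 kcal/mol, which counts as about the same, both in electronic energy in the gas phase.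

The remaining two levels share a different basis set, and each has its own functional. Take them in turn. The saddle point now stands at a barrier of 56.6 kcal/mol in electronic energy above the minimum at the reactant end of the path at M06-2X/def2-TZVP//B3LYP-D3(BJ)/def2-SVP in the gas phase. The two ends of the step show a reaction energy in electronic energy between the minima at the two ends of the path at M06-2X/def2-TZVP//B3LYP-D3(BJ)/def2-SVP in the gas phase that comes to 5.3 kcal/mol. Set against B3LYP-D3(BJ)/def2-SVP, M06-2X/def2-TZVP//B3LYP-D3(BJ)/def2-SVP raises the barrier, counted from the minimum at the reactant end of the path, by 4.6 kcal/mol, both in electronic energy in the gas phase.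

That leaves one single point. Here the saddle point stands at a barrier of 57.7 kcal/mol in electronic energy above the minimum at the reactant end of the path at ωB97M-V/def2-TZVP//B3LYP-D3(BJ)/def2-SVP in the gas phase. For the two ends, the calculation has a reaction energy in electronic energy between the minima at the two ends of the path at ωB97M-V/def2-TZVP//B3LYP-D3(BJ)/def2-SVP in the gas phase that comes to 6.5 kcal/mol. Set against B3LYP-D3(BJ)/def2-SVP, ωB97M-V/def2-TZVP//B3LYP-D3(BJ)/def2-SVP raises the barrier, counted from the minimum at the reactant end of the path, by 5.7 kcal/mol, both in electronic energy in the gas phase.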